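As drawn, `O=c1o[cH:2][cH:8][cH:1][c:4]1F.C[C:7]#[C:9]c1ccccc1>>C[C:7]1=[C:9](c2ccccc2)[C@@H:2]2OC(=O)[C@@:4]1(F)[CH:1]=[CH:8]2` has a fluorine atom on C4, next to the carbonyl carbon of the ring, and a hydrogen atom on C2, next to the ring oxygen; on the alkyne, a methyl group sits on C7 and a phenyl group on C9. As drawn, from left to right, this step is a Diels-Alder reaction of a 2-pyrone with an alkyne. The left side holds two molecules. One is a cyclic ester, a six-membered ring of five carbon atoms and one oxygen atom, drawn with the double bonds C8-C2 and C4-C1 beside its carbonyl group. The other is an alkyne with the triple bond C7-C9. The right side holds one molecule, a bicycle with C2 and C4 as its bridgeheads. Two bonds form: C4-C7 joins the fluorine-bearing ring carbon to the methyl-bearing alkyne carbon, and C2-C9 joins the ring carbon beside the oxygen to the phenyl-bearing alkyne carbon. The two new bonds close a six-membered all-carbon ring. No bond is lost outright. C8-C2 drops to a single bond, and C4-C1 drops to a single bond as well. C1-C8 rises to a double bond. C7-C9 drops from a triple to a double bond. In the product, C2 and C4 each carry four single bonds, and the ester group forms the third bridge between them. Energies, geometries and harmonic frequencies alike come from B3LYP-D3(BJ)/def2-SVP, gas phase; in this class two molecules become one; both reaction energies are taken between the separate, relaxed molecules of the two sides, the reactant side's energy being taken off the product side's; free energies are for ideal gases at 298.15 K, each species at 1 atm. The correction of this step is +19.4 kcal/mol: its reaction energy is -36.3 kcal/mol in electronic energy and -16.9 kcal/mol in free energy. The entropy term alone comes to +17.0 kcal/mol: the product is one molecule where two moved and turned freely, and that motion is now vibration; zero-point energy and thermal enthalpy make up the other +2.4 kcal/mol of the correction. Leaving the class aside and counting all 22,021 computed steps in which two molecules become one, none larger than 28 non-hydrogen atoms, the corrections centre on a median of +18.1 kcal/mol, with four in five between +16.1 kcal/mol and +19.7 kcal/mol; for a step whose class is not counted, that gives: electronic reaction energy plus 18.1 kcal/mol, margin 2.0 kcal/mol. That count is mostly of cycloadditions, though, and a whole class of any kind can lie outside its margin, often at about 15 kcal/mol. Narrowed to this class (389 counted steps) the median correction is +18.1 kcal/mol and four in five fall between +16.6 kcal/mol and +18.9 kcal/mol; this step lies over that range. With the class known, add 18.1 kcal/mol to a further step's electronic reaction energy to get the one in free energy, with a margin of 1.5 kcal/mol, as far as that range reaches from the median; such a margin covers the correction alone and says nothing of how accurate either reaction energy is. Here the rule by the count of molecules yields -18.2 kcal/mol and the calculation -16.9 kcal/mol: a gap of 1.3 kcal/mol, inside that rule's margin of 2.0 kcal/mol. The class's rule, worked likewise: -36.3 kcal/mol plus 18.1 kcal/mol gives -18.2 kcal/mol, 1.3 kcal/mol from the computed -16.9 kcal/mol, inside the class's margin of 1.5 kcal/mol; the two estimates are equally close; a step beyond the end of the class's range that lies nearer the median can still lie inside the class's margin, which is that range's longer side.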